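Look at what is drawn: `s1c(nc(c1)C)NC(=O)c1cc(Oc2c[nH:3][c:9](=[O:7])[nH]c2=O)cc(O)c1.[OH2:8]>>[OH:7][c:9]1[n:3]cc(c(=O)[nH]1)Oc1cc(O)cc(c1)C(Nc1nc(cs1)C)=O.[OH2:8]`. On the left, the substrate holds a six-membered ring with two nitrogens and two carbonyl groups. Start your reading at N3, which carries H3. One neighbour of N3 is C9, and C9 bears O7 as its carbonyl oxygen. The other neighbour of C9 in the ring is a second nitrogen with a hydrogen of its own. On its far side, N3 is bonded to a ring carbon with one hydrogen, and the ring atom beyond that carries the ether oxygen linking this ring to the benzene ring. The amide and the thiazole ring sit out on that benzene ring, away from the reacting atoms. The second partner is the water, with O8 bonded to H8.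

What has to change? In the product, the former H8 sits on O7, giving a hydroxy group on C9, and the former H3 sits on O8. So O7-H8 and H3-O8 form, while N3-H3 and H8-O8 break. In kind, the step is a proton shift from a nitrogen to the oxygen of the carbonyl group beside it, with water carrying the proton.

That leaves three open questions for you. How long are these four bonds at the transition state? What are their bond orders there? And how high is the barrier?

Take the lengths. The optimised structure has O7-H8 of length 1.25 Å and H3-O8 at 1.17 Å and N3-H3 at 1.34 Å and H8-O8 at 1.19 Å in the transition state. For comparison, the reactant side has N3-H3 at 1.02 Å at the path's reactant end and H8-O8 at 0.97 Å at the reactant end. On the product side, you find O7-H8 at 0.99 Å in the path's last minimum and H3-O8 at 0.98 Å at the path's product end.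

Now for the bonding itself. Here, the Wiberg bond orders were computed with GFN2-xTB. Around H8, the calculation finds a bond order of 0.37 for O7-H8 at the transition state and a bond order of 0.47 for H8-O8. Around H3, it has a bond order of 0.34 for N3-H3 and a bond order of 0.53 for H3-O8. And around C9, the atom between N3 and O7? There you find a bond order of 1.32 for N3-C9 and a bond order of 1.36 for C9-O7.

Next, the energies. For these, counting starts at the partners' complex, in gas-phase free energy (1 atm, 298 K, Grimme's treatment of low modes). The source of both energies and geometries is OrbMol v2, which is a neural network potential. The potential imitates ωB97M-V with def2-TZVPD. Each electronic energy holds a correction from a small network taught on related steps at the potential's target DFT level. How high is the climb? The computation finds a 16.0 kcal/mol barrier. And where does the step finish? Its balance is an energy change of 8.3 kcal/mol between the two end minima, with the products together as one complex. One arrangement and conformer of the partners was followed, and a lower one is not ruled out. The correction enters the electronic energy only, and the thermal terms are the potential's own.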